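This case is best taken from the reactant end of the path, where two separate molecules stand with every drawn bond intact. The reaction as drawn, with labels on the reacting atoms, is `CS(=O)(=O)[N:2]=[N+:5]=[N-:9].CC/[CH:1]=[CH:6]\C>>CC[C@H:1]1[N:2](S(C)(=O)=O)[N:5]=[N:9][C@H:6]1C`. As drawn, from left to right, this step is a 1,3-dipolar cycloaddition of an azide to an alkene.

In the azide, N2 carries the methanesulfonyl group and is joined by a double bond to N5, which bears a formal positive charge. N5 is in turn joined by a double bond to the terminal atom N9, which bears a formal negative charge. In the alkene, C1 carries the ethyl group and C6 carries the methyl group, and these two substituents stand cis across the double bond C1-C6.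

The drawn product is a ring of five atoms, in the sequence C1, N2, N5, N9, C6. The sulfonyl group remains on N2, the ethyl group on C1 and the methyl group on C6. Two bonds form, N2-C1 and N9-C6. N2-N5 drops to a single bond. C1-C6 drops to a single bond as well. N5-N9 is drawn double on both sides. The chain N2, N5, N9 thus supplies three ring atoms, and the alkene supplies C1 and C6. Along the path the bonds change in one stage.

The discussion here is confined to this one path, and two conventions govern its numbers. For the energies, unless something else is named, an energy here is an electronic energy at B3LYP-D3(BJ)/def2-SVP in the gas phase and a barrier is counted from the complex of the two partners. For the bonds, the charges are IAO charges and the bond orders are of Wiberg's kind, in the IAO basis.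

The bonds to look at along the path are the two that form, N2-C1 and N9-C6: the point at 26% of the stretch of the path in which the bonds change has an electronic energy at B3LYP-D3(BJ)/def2-SVP in the gas phase of 17.8 kcal/mol above the complex of the two partners, with 2.38 Å for N2-C1 (bond order 0.15), 2.28 Å for N9-C6 (0.21).

Where along this stretch does the transition state lie? The transition state comes at 41% of the stretch of the path in which the bonds change.

How high does that structure stand? The calculation gives a barrier of 19.3 kcal/mol in electronic energy above the complex of the two partners at B3LYP-D3(BJ)/def2-SVP in the gas phase. Beside this stands a barrier of 23.1 kcal/mol in electronic energy above the complex of the two partners at ωB97M-V/def2-TZVP//B3LYP-D3(BJ)/def2-SVP in the gas phase.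

How far have the two forming bonds come at the transition state? The two forming bonds have made 34% of their change in bond order at the transition state, on average: by that measure (under 40% early, over 60% late) it is early; where it lies on the way, in per cent of the stretch, is another measure.

Then, at N2-C1 and N9-C6, the point at 97% of the stretch of the path in which the bonds change has an electronic energy at B3LYP-D3(BJ)/def2-SVP in the gas phase of 6.4 kcal/mol below the complex of the two partners, with 1.65 Å for N2-C1 (bond order 0.84), 1.50 Å for N9-C6 (0.96). The path goes on beyond the point at 97% of that stretch: the energy there is still 14.4 kcal/mol above the minimum at the product end of the path. The step has a reaction energy that comes to -20.8 kcal/mol in electronic energy between the minima at the two ends of the path at B3LYP-D3(BJ)/def2-SVP in the gas phase.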